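`O=[C:3]1[CH2:2][CH:1]=[CH:7][C@H:4](C2CCCC2)[O:6]1>>O=[C:3]=[O:6].C1CCC(/[CH:4]=[CH:7]\[CH:1]=[CH2:2])C1`

`O=[N+]([O-])c1cccc([C@H:4]2[CH:7]=[CH:1][CH2:2][C:3](=O)[O:6]2)c1>>O=[C:3]=[O:6].O=[N+]([O-])c1cccc(/[CH:4]=[CH:7]\[CH:1]=[CH2:2])c1`

The pair shown is made of two reactions of a single class: each time, from left to right as drawn, a retro-hetero-Diels-Alder loss of carbon dioxide from a 3,6-dihydro-2-pyranone to a diene.

One thing differs between the two structures: the group on C4, a cyclopentyl ring in the cyclopentyl member and a 3-nitrophenyl ring in the 3-nitrophenyl member. Left-hand side, each member: one molecule, a six-membered ring that runs C3, C2, C1, C7, C4, O6 and closes back on C3. C3 is the carbonyl carbon, C2 a methylene, C1 and C7 the two ends of the ring's double bond, and C4 bears one hydrogen and the group. Right-hand side, each member: two molecules, carbon dioxide, made of C3, O6 and the carbonyl oxygen, and an open-chain diene running C4, C7, C1, C2, with C2 as its methylene end. The bond changes are the same in both members. C2-C3 breaks and C4-O6 breaks, so the ring is gone. C2-C1 rises to a double bond, C7-C4 rises to a double bond, and O6-C3 rises to a double bond. C1-C7 drops to a single bond. Now the group. On both sides it stands directly on C4, an atom whose bonds change: on the left C4 is a ring atom bonded to O6, on the right the end of the diene. In the 3-nitrophenyl member the atom bonded to C4 is a benzene ring carbon, and the nitro group stands further off, meta to that carbon. In the cyclopentyl member the atom bonded to C4 is a saturated ring carbon.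

For both members the reaction energy is taken between the separate, relaxed molecules of the two sides, right-hand side less left-hand side; the reaction energies compared are electronic ones, for the gas phase; reactants and products keep the structures optimised at B3LYP-D3(BJ)/def2-SVP, at whichever level their energy is computed; lower means further towards the negative; at 1.0 kcal/mol or less apart, two reaction energies are too close to call.

The reaction energies at M06-2X/def2-TZVP are 4.6 kcal/mol (the cyclopentyl member) and -0.7 kcal/mol (the 3-nitrophenyl member): the 3-nitrophenyl member is lower in reaction energy by 5.3 kcal/mol.

For the reaction energy at ωB97M-V/def2-TZVP the calculation returns 4.9 kcal/mol for the cyclopentyl member and 0.6 kcal/mol for the 3-nitrophenyl member, so that the 3-nitrophenyl member lies 4.3 kcal/mol lower.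

The 3-nitrophenyl member's reaction energy less the cyclopentyl member's equals the energy of an exchange on paper, in which the 3-nitrophenyl member's reaction runs forwards and the cyclopentyl member's backwards.

As the level changes, the cyclopentyl member's reaction energy shifts by +0.3 kcal/mol, the 3-nitrophenyl member's by +1.3 kcal/mol: the difference goes from -5.3 kcal/mol to -4.3 kcal/mol, a change of 1.0 kcal/mol.

For 388 counted pairs from 307 reactions of the class, one reaction energy shifts by 0.3 kcal/mol and a pair's difference by 0.3 kcal/mol (median sizes); in eight pairs out of ten the difference changes by 0.6 kcal/mol at most; of 273 pairs with a lower member at M06-2X/def2-TZVP, that member is still the lower at ωB97M-V/def2-TZVP in 256, the other one in none, and the call is too close in 17; this pair is one of the pairs counted for the class.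

If a further pair from the class is to be judged, take the difference as it stands at M06-2X/def2-TZVP and use that value at ωB97M-V/def2-TZVP: eight pairs out of ten stay within 0.6 kcal/mol; in 256 of the 273 ranked pairs the lower member stays the same; for a single reaction energy the median shift, 0.3 kcal/mol, is not above the 0.3 kcal/mol by which a difference changes; the counts compare one setting with the other and give no verdict on either level.

This pair's own difference changes by 1.0 kcal/mol between the two settings, outside the rule's 0.6 kcal/mol; the 3-nitrophenyl member stays the lower member, at M06-2X/def2-TZVP and at ωB97M-V/def2-TZVP.

How often such an estimate holds was counted on some computed cases of the class; for further cases it may hold less often.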